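Let us begin at the reactant end of the path, before any bond has started to change. Here is the whole step as drawn: `C[C@H](c1ccoc1)[CH:9]=[O+:6][BH3-:8]>>C[C@H](c1ccoc1)[CH2:9][O:6][BH2:8]`. The step drawn here, read from left to right, is a hydride shift from boron to carbon in the Lewis adduct of a borane and a carbonyl compound.

Now read the left-hand structure with me, atom by atom: `C[C@H](c1ccoc1)[CH:9]=[O+:6][BH3-:8]`. What sits at the reacting atoms? Take boron to start with. B8 carries three hydrogens, and one of them is H8, the atom to keep your eye on. The fourth bond of B8 goes to O6, and the drawing gives B8 a formal negative charge. And O6? It has two neighbours, B8 through a single bond and C9 through a double bond, and it bears a formal positive charge. C9 is the carbonyl carbon. It carries one hydrogen of its own, and its remaining bond goes to a carbon stereocentre. That stereocentre bears a hydrogen, a methyl group and a furan ring.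

Look at that ring for a moment. It has five atoms, four carbons and one oxygen. The carbon that joins it to the stereocentre has one ring carbon between itself and the ring oxygen on the short way round.

Now go to the right-hand structure: `C[C@H](c1ccoc1)[CH2:9][O:6][BH2:8]`. What has changed? You find the former H8 on C9, which now carries two hydrogens and has the stereocentre as its other carbon neighbour. B8 keeps two hydrogens and its bond to O6. O6 has single bonds to both C9 and B8, and the drawing shows no formal charges anywhere.

So which bonds change as drawn? H8-C9 forms and B8-H8 breaks. C9-O6 drops to a single bond. B8-O6 is drawn as a single bond on both sides. Notice the chain B8, O6, C9: H8 starts on one end of it and finishes on the other. And the rest of the molecule? The methyl group, the furan ring and the stereocentre stand as drawn on both sides.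

Counted from the minimum at the reactant end of the path, the energies are electronic, at B3LYP-D3(BJ)/def2-SVP in the gas phase; how far a bond has come is measured by the share made of its change in Wiberg bond order from end to end of the path. 15.7 kcal/mol up to the saddle point, -38.5 kcal/mol from end to end of the path. The saddle point in numbers: H8-C9 2.10 Å (bond order 0.06) and B8-H8 1.24 Å (bond order 0.88). The 238 steps of its class, computed alike, have a median of 9% for how far the two forming and breaking bonds have come at the saddle point, and eight of ten lie between 5% and 13%; here it is 8% on the mean: this step lies inside that span. Cut in two at their median reaction energy, -37.7 kcal/mol, these steps part so: the more downhill half has its saddle points at a median of 11%, the other half at 8%: 3 points apart, the more downhill half the further along, but step by step the tie is weak (a correlation of -0.25 between reaction energy and progress; short of -0.50): in this class the two halves do not part clearly; this step is of the more downhill half. Beside two other classes computed alike, from the most downhill on, each with its median reaction energy and the median of how far the bonds have come at its saddle points: this step's own class, 238 steps: -37.7 kcal/mol, 9%; 227 steps of the kind a 1,3-dipolar cycloaddition of an azimine to an alkene: -29.2 kcal/mol, 38%; 328 steps of the kind a loss of dinitrogen from a 2,5-disubstituted tetrazole to a nitrile imine: +20.2 kcal/mol, 68%. On a next step of this step's class allow for 4 points to either side of the class's median: eight of ten or more of its steps lie within that.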